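`CC(C)O/[CH:7]=[CH:1]\[CH2:4][O:9][C:2]#[N:5]>>CC(C)O[C@@H:7]([CH:1]=[CH2:4])[N:5]=[C:2]=[O:9]`

`CCC(=O)/[CH:7]=[CH:1]\[CH2:4][O:9][C:2]#[N:5]>>CCC(=O)[C@H:7]([CH:1]=[CH2:4])[N:5]=[C:2]=[O:9]`

The two reactions drawn here belong to one class: read from left to right, each is a [3,3]-sigmatropic rearrangement of an allylic cyanate or thiocyanate to an isocyanate or isothiocyanate.

One change separates the two drawings: the group on C7. In the isopropoxy member C7 carries an isopropoxy group, bonded through its ether oxygen; in the propanoyl member it carries a propanoyl group, bonded through its carbonyl carbon, with the carbonyl oxygen and an ethyl chain on that carbon. Apart from that group the two reactants are built alike. Each has a three-carbon chain with a double bond C1-C7 and a methylene C4 on C1; C4 carries O9, and O9 carries the cyano carbon C2, triple-bonded to N5. In both members N5-C7 forms and O9-C4 breaks. In the same step C1-C7 drops to a single bond, C4-C1 rises to a double bond, C2-O9 rises to a double bond, and N5-C2 drops to a double bond. The reacting atoms C7, C1, C4, O9, C2 and N5 form a ring of six atoms at the transition state. The changed group stands directly on C7, an atom that gains a bond, and it stays there. Each product is an isocyanate: C7 is bonded to that group, to a hydrogen, to N5 of the isocyanate group, and to C1 of a vinyl group that ends in the methylene C4.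

A barrier means, for both members, the height above the reactant at its lowest located minimum; both kinds of energy are computed on one set of geometries, optimised at B3LYP-D3(BJ)/def2-SVP, with the harmonic frequencies from there; all barriers here come from one level, B3LYP-D3(BJ)/def2-SVP, in the gas phase; two barriers that lie 1.0 kcal/mol or less apart count as too close to call; zero-point-corrected means that the zero-point energy of the harmonic vibrations is added to the electronic energy.

The barriers in electronic energy are 9.3 kcal/mol for the isopropoxy member and 15.2 kcal/mol for the propanoyl member; the gap is 5.9 kcal/mol, and the lower barrier is the isopropoxy member's.

In the zero-point-corrected energy the barrier is 8.1 kcal/mol for the isopropoxy member and 14.3 kcal/mol for the propanoyl member: the isopropoxy member has the lower barrier, by 6.2 kcal/mol.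

With the change of the kind of energy the isopropoxy member's barrier moves by -1.2 kcal/mol and the propanoyl member's by -0.9 kcal/mol; the propanoyl member's barrier less the isopropoxy member's makes a gap of +5.9 kcal/mol before the change and of +6.2 kcal/mol after, a move of 0.3 kcal/mol.

Over 206 counted pairs, made of 148 reactions of this class, the same change of the kind of energy moves a barrier by 1.1 kcal/mol in the median and a pair's gap by 0.2 kcal/mol, sizes without sign; eight of ten gaps move by 0.3 kcal/mol or less; among the 141 pairs with a called gap in electronic energy the order is the same in the zero-point-corrected energy for 138, the other way round for none and too close to call for 3; this pair is one of those counted.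

As for a further pair of this class, the gap in electronic energy carries over to the zero-point-corrected energy as it is, within 0.3 kcal/mol in eight cases of ten; a single barrier is another matter: its median move, 1.1 kcal/mol, is at least twice the gap's, 0.2 kcal/mol; these numbers leave aside how near the harmonic treatment comes to the truth.

With 0.3 kcal/mol, the move of this pair's gap lies within the allowance of 0.3 kcal/mol; the pair's order holds: the isopropoxy member has the lower barrier in electronic energy and in the zero-point-corrected energy.

How often such an estimate holds was counted on some computed cases of the class; for further cases it may hold less often.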